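Exam question: what is the barrier of the step `[CH2:10]=[CH:1][O-:9].CO[C:3](=O)/[CH:6]=[CH:5]/[N:2](C)C>>CO/[C:3]([O-])=[CH:6]/[C@H:5]([CH2:10][CH:1]=[O:9])[N:2](C)C`, and what does the number depend on?

On the left, C10 is the methylene end of the enolate. It is doubly bonded to C1, and C1 carries O9 with the formal negative charge. In the other partner, C5 carries the dimethylamino group through N2 and is doubly bonded to C6. C6 is joined to C3, the carbon of the methyl ester group. As drawn, from left to right, this step is a Michael addition of an enolate or phenolate through carbon. C10-C5 forms, and no bond breaks as drawn. C5-C6 drops to a single bond, C6-C3 rises to a double bond, the bond from C3 to its carbonyl oxygen drops to a single bond, C10-C1 drops to a single bond and C1-O9 rises to a double bond.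

From the structures alone, a forecaster reasoned as follows. The forecaster reasoned that the lone pair on N2 would push electron density toward C6 and the ester group. It argued that an anion attacking C5 would have to break up that conjugation. The forecaster expected the amino group on C5 to add a further cost at the transition state. The forecaster concluded that these costs would raise the barrier.

For the energy of the step, the forecaster judged that an aldehyde enolate would be a comparatively well-stabilized anion. It expected the ester enolate to hold its charge less comfortably. The forecaster expected the step to lose the donation from nitrogen into the alkene. It thought that trading a pi bond for a new single bond between carbons would stand against these losses. The forecaster concluded that the step would still release some energy.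

Now to the numbers: energies are given in electronic energy at ωB97M-V/def2-TZVP//B3LYP-D3(BJ)/ma-def2-SVP (with p functions on hydrogen) in a conductor-like polarizable continuum model of dimethyl sulfoxide and a barrier is counted from the separated molecules, unless something else is named; the geometries were optimised in that medium too. The calculation gives a 14.4 kcal/mol barrier at ωB97M-V/def2-TZVP//B3LYP-D3(BJ)/ma-def2-SVP (with p functions on hydrogen) in a conductor-like polarizable continuum model of dimethyl sulfoxide, in electronic energy, above the separated molecules. The blind forecast of 19.0 kcal/mol for the barrier in electronic energy above the separated molecules at ωB97M-V/def2-TZVP//B3LYP-D3(BJ)/ma-def2-SVP (with p functions on hydrogen) in a conductor-like polarizable continuum model of dimethyl sulfoxide turned out 4.6 kcal/mol too high.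

A second starting point is the minimum at the reactant end of the path. From there the same saddle point carries a 19.0 kcal/mol barrier at ωB97M-V/def2-TZVP//B3LYP-D3(BJ)/ma-def2-SVP (with p functions on hydrogen) in a conductor-like polarizable continuum model of dimethyl sulfoxide, in electronic energy, above the complex of the two partners. The level of the geometries offers its own comparison of the two zeros. Counted from the complex of the two partners the barrier in electronic energy at B3LYP-D3(BJ)/ma-def2-SVP (with p functions on hydrogen) in a conductor-like polarizable continuum model of dimethyl sulfoxide is 3.0 kcal/mol higher than counted from the separated molecules. Keep basis-set superposition in mind: with a double-zeta basis, partners that sit close use each other's basis functions, so the complex and the saddle point both come out a few kcal/mol too low relative to the separated molecules.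

Next comes the level of theory, on unchanged geometries. The barrier in electronic energy above the separated molecules in a conductor-like polarizable continuum model of dimethyl sulfoxide, always with the saddle point and the minima on both sides as optimised at B3LYP-D3(BJ)/ma-def2-SVP (with p functions on hydrogen), comes to 13.5 kcal/mol at B3LYP-D3(BJ)/ma-def2-SVP (with p functions on hydrogen), 13.9 kcal/mol at M06-2X/def2-TZVP, 12.1 kcal/mol at PBE0-D3(BJ)/def2-TZVP, 15.4 kcal/mol at ωB97X-D/def2-TZVP and 14.4 kcal/mol at ωB97M-V/def2-TZVP.

The medium comes last among the settings. Going from the gas phase to a conductor-like polarizable continuum model of dimethyl sulfoxide at B3LYP-D3(BJ)/ma-def2-SVP (with p functions on hydrogen), both on the geometries optimised in a conductor-like polarizable continuum model of dimethyl sulfoxide, in electronic energy, raises the barrier, counted from the separated molecules, by 16.6 kcal/mol. Two further continuum media stand beside it. For the first of them, going from the gas phase to a conductor-like polarizable continuum model of dichloromethane at B3LYP-D3(BJ)/ma-def2-SVP (with p functions on hydrogen), both on the geometries optimised in a conductor-like polarizable continuum model of dimethyl sulfoxide, in electronic energy, raises the barrier, counted from the separated molecules, by 15.2 kcal/mol. For the second, going from the gas phase to a conductor-like polarizable continuum model of water at B3LYP-D3(BJ)/ma-def2-SVP (with p functions on hydrogen), both on the geometries optimised in a conductor-like polarizable continuum model of dimethyl sulfoxide, in electronic energy, raises the barrier, counted from the separated molecules, by 16.7 kcal/mol.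

What remains is where the step leads. The step has a reaction energy of 0.5 kcal/mol at ωB97M-V/def2-TZVP//B3LYP-D3(BJ)/ma-def2-SVP (with p functions on hydrogen) in a conductor-like polarizable continuum model of dimethyl sulfoxide, in electronic energy, between the separate, relaxed molecules of the two sides. The blind forecast of -4.0 kcal/mol for the reaction energy in electronic energy between the separate, relaxed molecules of the two sides at ωB97M-V/def2-TZVP//B3LYP-D3(BJ)/ma-def2-SVP (with p functions on hydrogen) in a conductor-like polarizable continuum model of dimethyl sulfoxide turned out 4.5 kcal/mol too low. The path has a reaction energy of 8.0 kcal/mol at ωB97M-V/def2-TZVP//B3LYP-D3(BJ)/ma-def2-SVP (with p functions on hydrogen) in a conductor-like polarizable continuum model of dimethyl sulfoxide, in electronic energy, between the minima at the two ends of the path. The step shows a reaction energy of 10.8 kcal/mol at B3LYP-D3(BJ)/ma-def2-SVP (with p functions on hydrogen) in a conductor-like polarizable continuum model of dimethyl sulfoxide, in electronic energy, between the minima at the two ends of the path.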